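Which bonds are made and broken in `C[C:7]1(C)[O:1][CH:5]=[C:3]1Oc1ccccc1>>C[C:7](C)=[C:3](Oc1ccccc1)[CH:5]=[O:1]`, and what am I to make of the barrier of this step?

As drawn, from left to right, this step is a four-electron ring opening of a 2H-oxete.

O1-C7 breaks, and no two atoms that start apart end up bonded to each other. O1-C5 rises to a double bond, C3-C7 rises to a double bond, and C5-C3 drops to a single bond. Now look at what carries these changes. The reactant is a four-membered ring of O1, C5, C3 and C7, in which the double bond joins C5 and C3. C7 carries two methyl groups. C3 carries a phenoxy group through its oxygen, and C5 carries one hydrogen. The product is an open chain: an aldehyde in which C5 is the carbonyl carbon and O1 its oxygen, with C3 and C7 as the two alkene carbons.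

The level is B3LYP-D3(BJ)/def2-SVP throughout, and the kind of energy is electronic; a barrier is counted from the reactant at its lowest located minimum; a solvent model enters by single points alone, on the geometries optimised in the gas phase.

For this step a barrier of 24.8 kcal/mol in the gas phase stands beside one of 23.9 kcal/mol in a conductor-like polarizable continuum model of toluene; that makes a shift of -0.9 kcal/mol.

With 318 steps of this class counted, the barrier shifts by a median of -0.9 kcal/mol, in eight of ten steps by -1.3 kcal/mol to -0.4 kcal/mol; this step belongs to those counted and lies within that span.

Turning to a further step of this class, its barrier in the gas phase less 0.9 kcal/mol stands for the one in the conductor-like model of toluene, the margin being 0.5 kcal/mol, the farthest that the span runs from its median; the margin takes up the spread of the shift: how near a continuum model comes to a real solvent is another matter; at 0.5 kcal/mol the margin is over half of the median's 0.9 kcal/mol: the rule says which way the barrier shifts rather than how far.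

Put to this step, the rule gives 24.8 kcal/mol less 0.9 kcal/mol, or 23.9 kcal/mol: to the tenth the barrier computed in the conductor-like model of toluene; had nothing been taken off, 0.9 kcal/mol would lie between the two.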